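Two bonds have to be made in `Br[c:5]1[cH:7][cH:9]o[cH:2]1.N#CC/[N:6]=[CH:8]/c1ccccc1>>N#CC[N:6]1[C@H:2]2O[C@H:9]([CH:7]=[C:5]2Br)[C@H:8]1c1ccccc1`: C9-C8 and C2-N6, and no bond has to break outright. C8-N6 drops to a single bond. C9-C7 and C5-C2 each drop to a single bond, and C7-C5 rises to a double bond. The ring of `Br[c:5]1[cH:7][cH:9]o[cH:2]1` carries bromine on C5, and its oxygen stands between C2 and C9, so the two new bonds go to the carbons on either side of that oxygen. In `N#CC/[N:6]=[CH:8]/c1ccccc1`, N6 bears the cyanomethyl group and C8 bears the phenyl group. The oxygen ends up as a bridge between C2 and C9 in the product, and the bromine stays on C5.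

As drawn, from left to right, this step is a hetero-Diels-Alder reaction of a diene with a heterodienophile.

The reacting atoms form a ring of six atoms at the transition state, in the exo arrangement. How high is the climb to that point? Which figure for that one climb belongs in a reaction plan, when several kinds of energy can be quoted for it?

To begin the count, unless something else is named, an energy here is an electronic energy at ωB97M-V/def2-TZVP on geometries from B3LYP-D3(BJ)/def2-SVP in the gas phase and a barrier is counted from the separated molecules. On that footing the calculation gives a 26.4 kcal/mol barrier in electronic energy above the separated molecules at ωB97M-V/def2-TZVP//B3LYP-D3(BJ)/def2-SVP in the gas phase. Zero-point energy is the first correction, and with it the climb comes out as a 27.5 kcal/mol barrier in electronic energy with zero-point energy above the separated molecules at ωB97M-V/def2-TZVP//B3LYP-D3(BJ)/def2-SVP in the gas phase. Enthalpy is the next entry, at a 26.9 kcal/mol barrier in enthalpy above the separated molecules at ωB97M-V/def2-TZVP//B3LYP-D3(BJ)/def2-SVP in the gas phase. Going from electronic energy to enthalpy at B3LYP-D3(BJ)/def2-SVP in the gas phase moves the barrier, counted from the separated molecules, by 0.5 kcal/mol: the two values count as about the same.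

The activation term in a rate constant is the cost of reaching the saddle point at a given temperature and pressure, with thermal motion counted in. A planner reads this kind of number, and in its harmonic form it stands at a 41.7 kcal/mol barrier in free energy (harmonic, 1 atm) above the separated molecules at ωB97M-V/def2-TZVP//B3LYP-D3(BJ)/def2-SVP in the gas phase. Going from electronic energy to free energy (harmonic, 1 atm) at B3LYP-D3(BJ)/def2-SVP in the gas phase raises the barrier, counted from the separated molecules, by 15.3 kcal/mol. The treatment of low modes is the next choice, and it brings the figure to a 42.4 kcal/mol barrier in free energy (low modes after Grimme, 1 atm) above the separated molecules at ωB97M-V/def2-TZVP//B3LYP-D3(BJ)/def2-SVP in the gas phase. Last comes the standard state, with a 39.8 kcal/mol barrier in free energy (harmonic, 1 M) above the separated molecules at ωB97M-V/def2-TZVP//B3LYP-D3(BJ)/def2-SVP in the gas phase and a 40.5 kcal/mol barrier in free energy (low modes after Grimme, 1 M) above the separated molecules at ωB97M-V/def2-TZVP//B3LYP-D3(BJ)/def2-SVP in the gas phase.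

Where does the step lead? The path ends with a 4.1 kcal/mol reaction energy in electronic energy between the minima at the two ends of the path at ωB97M-V/def2-TZVP//B3LYP-D3(BJ)/def2-SVP in the gas phase. The calculation also reports a 9.1 kcal/mol reaction energy in electronic energy between the minima at the two ends of the path at B3LYP-D3(BJ)/def2-SVP in the gas phase.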